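On seeing the two structures, the forecaster thought of a ring closure between a three-atom unit and a triple bond. One molecule is a diazo compound, `C[C:3](C#N)=[N+:9]=[N-:7]`, whose carbon C3 carries a methyl group and a cyano group. The other is an alkyne, `N#C[C:1]#[C:5]C#N`, with a cyano group at each end. Partner A is `C[C:3](C#N)=[N+:9]=[N-:7]`, which bears C3, N7 and N9, and partner B is `N#C[C:1]#[C:5]C#N`, which bears C1 and C5. The product `C[C@:3]1(C#N)[N:9]=[N:7][C:5](C#N)=[C:1]1C#N` is a five-membered ring. To get there, C3-C1 forms and N7-C5 forms, while C1-C5 drops to a double bond and C3-N9 drops to a single bond.

The forecaster reasoned that the cyano group on C3 would pull electron density out of the diazo unit, and it reasoned that the methyl group would give some of it back. The alkyne, with its two cyano groups, was expected to have a very low empty orbital. The forecaster judged the alkyne to be an excellent partner and the diazo compound to be held back by its own cyano group. The orbital gap was therefore expected to be neither small nor large. The forecaster assumed that the groups around the reacting atoms would get in each other's way very little. It reasoned that the cost of bringing two molecules together would come on top of the electronic part, and that is how it arrived at its figure for the barrier.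

For the geometry, the forecaster thought the carbon end of the diazo unit would be the keener of the two ends to bond. It expected the carbon-carbon contact to be the tighter one and the nitrogen-carbon contact to be the wider one. The forecaster argued that a symmetric alkyne should add nothing to this difference. The forecaster reasoned that a reaction releasing much energy should have its transition state close to the starting materials, with both new bonds still long.

Now to the computed structure. At the saddle point the reacting atoms form a ring of five atoms, and the vibrational analysis returns a single imaginary frequency of 394i cm-1. Regarding the course of the bond changes, along the path the bonds change in one stage. The carbon-carbon contact comes out as C3-C1 measuring 2.21 Å at the transition state. The forecast of 2.22 Å for C3-C1 is 0.01 Å longer than the calculated value and counts as a hit. The other contact is found as N7-C5 measuring 2.29 Å. For this nitrogen-carbon distance, the forecast of 2.45 Å for N7-C5 is 0.16 Å longer than the calculated value. For scale, the finished ring has C3-C1 measuring 1.52 Å at the product end of the path and N7-C5 measuring 1.44 Å.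

The orbitals of the two separate molecules come next: the gap from the HOMO of partner A to the LUMO of partner B at B3LYP-D3(BJ)/def2-SVP, 3.3 eV, is smaller than the gap from the HOMO of partner B to the LUMO of partner A at B3LYP-D3(BJ)/def2-SVP, 6.7 eV. A word on definitions is needed here: by bond order is meant the Wiberg bond order in the IAO basis, by charge the IAO charge, at B3LYP-D3(BJ)/def2-SVP. As to electron flow between the two molecules, partner A has given up 0.22 e of charge at the transition state.

How far have the bonds come at the saddle point? The optimised structure shows a bond order of 0.30 for C3-C1 at the transition state and a bond order of 0.25 for N7-C5. The triple bond of the alkyne stands at a bond order of 2.23 for C1-C5. Within the diazo unit there are a bond order of 1.20 for C3-N9 and a bond order of 2.35 for N9-N7. In terms of progress, on average the two forming bonds stand at 27% of their change in bond order. On the place of the saddle point along the way, the blind forecast that the transition state would be early holds: the transition state is early.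

That leaves the energies, and their convention has to be fixed beforehand: the level is ωB97M-V/def2-TZVP//B3LYP-D3(BJ)/def2-SVP in the gas phase and the energies are given in free energy (low modes after Grimme, 1 atm), unless something else is named; a barrier is counted from the separated molecules. The ring closure as a whole has a reaction energy in free energy (low modes after Grimme, 1 atm) between the separate, relaxed molecules of the two sides at ωB97M-V/def2-TZVP//B3LYP-D3(BJ)/def2-SVP in the gas phase that comes to -33.0 kcal/mol. The climb to the saddle point is a barrier in free energy (low modes after Grimme, 1 atm) above the separated molecules at ωB97M-V/def2-TZVP//B3LYP-D3(BJ)/def2-SVP in the gas phase that comes to 24.1 kcal/mol. Set against this number, the blind forecast of 23.0 kcal/mol for the barrier in free energy (low modes after Grimme, 1 atm) above the separated molecules at ωB97M-V/def2-TZVP//B3LYP-D3(BJ)/def2-SVP in the gas phase lies 1.1 kcal/mol under the calculated value and counts as a hit.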